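Bonds to make and break, by atom label, start from the step as drawn: `C[C:4](=[O:9])[N-:5][N+:3]#[C:6]c1ncco1>>C[c:4]1[o:9][c:6](-c2ncco2)[n:3][n:5]1`. As drawn, from left to right, this step is a ring closure of an N-acyl nitrile imine to a 1,3,4-oxadiazole.

Note to self: read the left side from the methyl end. The methyl group sits on C4, the carbonyl carbon, and C4 carries a double bond to O9. C4 also holds N5, which bears the formal negative charge. N5 is singly bonded to N3, which bears the formal positive charge, and N3 has a triple bond to C6. C6 carries the oxazole ring, attached through the ring carbon that lies between the ring oxygen and the ring nitrogen. The two formal charges sit on neighbouring atoms and cancel, so the molecule is neutral overall. The chain O9, C4, N5, N3, C6 runs over five atoms, with O9 at one end and C6 at the other.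

Now the list of changes. C6-O9 is the one new bond, and it joins the two ends of that chain. No bond breaks outright: the other three changes are changes of order. C4-O9 drops to a single bond. C6-N3 drops from a triple to a double bond. N5-C4 rises to a double bond. The bond between the two nitrogens carries over as a ring bond.

The right side has a new five-membered ring of O9, C4, N5, N3 and C6, with O9 as the ring oxygen bridging C4 and C6, and both formal charges are gone. C4 still bears the methyl group and C6 the oxazole ring.

Both barriers are electronic energies in the gas phase, counted from the reactant at its lowest located minimum, on geometries from B3LYP-D3(BJ)/def2-SVP. This step's barrier reads 8.0 kcal/mol at B3LYP/def2-SVP and 7.1 kcal/mol at B3LYP-D3(BJ)/def2-SVP, a move by -0.9 kcal/mol. Over 44 steps of the class, computed alike, that change has a median of -1.2 kcal/mol; its middle eight tenths run from -1.3 kcal/mol to -0.9 kcal/mol: this step lies at the upper edge of that span. For a next step of this class computed alike: add the class's median to the barrier at B3LYP/def2-SVP and allow for 0.3 kcal/mol: so near the sum came to the barrier at B3LYP-D3(BJ)/def2-SVP in eight of ten or more of these steps. This step's own sum, 6.8 kcal/mol, misses its barrier at B3LYP-D3(BJ)/def2-SVP by 0.3 kcal/mol: within the allowance.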